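The bonds to look at are those of the step `COC[N+:6](=[CH2:9])[C-:8](C#N)[C:1](C)=[O:3]>>COC[N:6]1[CH2:9][O:3][C:1](C)=[C:8]1C#N`: C9-O3 has to be made, and as drawn no bond has to be broken. The drawing asks for further changes: N6-C9 drops to a single bond, C1-O3 drops to a single bond, and C8-C1 rises to a double bond.

As drawn, from left to right, this step is a ring closure of an acyl azomethine ylide to a 4-oxazoline.

On the left, N6 carries a formal positive charge and a double bond to the methylene carbon C9, and its neighbour C8 carries a formal negative charge. C8 also bears the cyano group and the acetyl group, whose carbonyl is C1-O3. The five atoms C9, N6, C8, C1 and O3 thus form an open chain, and C9-O3 joins its two ends, so a ring closes. The product contains a five-membered ring with one nitrogen and one oxygen in it, and it has no formal charges. On the right, N6 is bonded to three carbons: C9, C8 and the carbon of the methoxymethyl group. O3 is bonded to C9 and C1, and C9 stands between N6 and O3. The methoxymethyl group on N6, the cyano group on C8 and the methyl group on C1 appear unchanged on both sides of the arrow.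

Turning to the calculation, unless something else is named, barriers are counted from the minimum at the reactant end of the path and given in electronic energy, in the gas phase, at B3LYP-D3(BJ)/def2-SVP. Bond orders are Wiberg bond orders in the IAO basis.

Where does the transition state lie? The transition state lies at 45% of the stretch of the path in which the bonds change. How far has the bond change come at the transition state? Judged by how far the bond change has come at the transition state, 33% (under 40% early, over 60% late), the transition state is early; the per cent of the stretch says where it lies on the way, which is another measure.

How high is the climb to it? The calculation arrives at a barrier that comes to 7.3 kcal/mol in electronic energy above the minimum at the reactant end of the path at B3LYP-D3(BJ)/def2-SVP in the gas phase. Beside it stands a barrier that comes to 5.9 kcal/mol in electronic energy above the minimum at the reactant end of the path at ωB97M-V/def2-TZVP//B3LYP-D3(BJ)/def2-SVP in the gas phase. The path has a single stage.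

The path can now be followed through the new bond. How far apart are C9 and O3 at the top of the climb? 45% into the stretch of the path in which the bonds change, the electronic energy at B3LYP-D3(BJ)/def2-SVP in the gas phase stands at 7.3 kcal/mol above the minimum at the reactant end of the path; C9-O3 is 2.05 Å long (bond order 0.37).

At what point is C9-O3 half changed? C9-O3 is half changed at 59% of the stretch of the path in which the bonds change.

C9-O3 is again the bond to read. 77% into the stretch of the path in which the bonds change, the electronic energy at B3LYP-D3(BJ)/def2-SVP in the gas phase stands at 2.3 kcal/mol above the minimum at the reactant end of the path; C9-O3 is 1.70 Å long (bond order 0.70).

The point at 77% of that stretch is not the path's end: its energy stands 8.9 kcal/mol above the minimum at the product end of the path. The step comes with a reaction energy of -6.6 kcal/mol in electronic energy between the minima at the two ends of the path at B3LYP-D3(BJ)/def2-SVP in the gas phase.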